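Read across `C[N-:3][N+:4]#[C:7]c1ccc(F)cc1.c1csc([C:5]#[CH:9])c1>>C[n:3]1[n:4][c:7](-c2ccc(F)cc2)[c:5](-c2cccs2)[cH:9]1`, two bonds have to be made, C7-C5 and N3-C9, and no bonded pair of atoms comes apart.

As drawn, from left to right, this step is a 1,3-dipolar cycloaddition of a nitrile imine to an alkyne.

What is the molecule that brings N3, N4 and C7? It is `C[N-:3][N+:4]#[C:7]c1ccc(F)cc1`, an open chain of these three atoms with formal charges on both nitrogens. N3 has the negative charge and carries a methyl group. N4 has the positive charge, carries no substituent and is joined to C7 by a triple bond. C7 carries a para-fluorophenyl group.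

What does the other molecule bring? It is `[CH:9]#[C:5]c1cccs1`, an ethynylthiophene with a triple bond between C5 and C9. C5 carries the thiophene ring, joined through the ring carbon next to sulfur. C9 is the end of the alkyne and carries a hydrogen.

What stands on the product side? It is `C[n:3]1[cH:9][c:5](-c2cccs2)[c:7](-c2ccc(F)cc2)[n:4]1`, a pyrazole, with a five-membered ring of two nitrogens and three carbons. Read round the ring, the order is N3, N4, C7, C5, C9, and C9 closes back onto N3. C7-N4 and C5-C9, each a triple bond on the left side, are ring bonds here. The formal charges of the left side have no counterpart here, as the product is drawn uncharged. The fluorophenyl and thiophene rings stand on neighbouring ring atoms, C7 and C5.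

All energies are electronic energies in the gas phase; each reaction energy is taken between the separate, relaxed molecules of the two sides; one set of geometries, optimised at B3LYP-D3(BJ)/def2-SVP, serves both levels.

From B3LYP-D3(BJ)/def2-SVP to B3LYP-D3(BJ)/def2-TZVP this step's reaction energy goes from -110.6 kcal/mol to -102.2 kcal/mol; that is a shift of +8.4 kcal/mol.

Within the class, over 384 counted steps, the shift has its median at +8.7 kcal/mol; +7.9 kcal/mol to +10.2 kcal/mol holds eight of ten; this step is among those counted and lies inside that span.

On a further step of the class, the reaction energy at B3LYP-D3(BJ)/def2-TZVP is estimated as the one at B3LYP-D3(BJ)/def2-SVP plus 8.7 kcal/mol, with a margin of 1.5 kcal/mol, that span's farthest reach from its median; it is the shift's spread that the margin measures: how near either level comes to the true value is another matter.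

Worked on this step, -110.6 kcal/mol plus 8.7 kcal/mol makes -101.9 kcal/mol; the calculation at B3LYP-D3(BJ)/def2-TZVP has -102.2 kcal/mol, a gap of 0.3 kcal/mol, inside the margin.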